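`[CH:6]#[N+:5][S-:2].C/[CH:1]=[N:9]/c1ccccc1>>C[C@H:1]1[S:2][N:5]=[CH:6][N:9]1c1ccccc1`

`N#CC[C:6]#[N+:5][S-:2].C/[CH:1]=[N:9]/c1ccccc1>>C[C@@H:1]1[S:2][N:5]=[C:6](CC#N)[N:9]1c1ccccc1`

The two reactions shown share their class: either one, taken from left to right as drawn, is a 1,3-dipolar cycloaddition of a nitrile sulfide to an imine.

The hydrogen member and the cyanomethyl member share their imine on the left-hand side: C1 carries a methyl group and a hydrogen, N9 carries a phenyl ring, and a double bond joins C1 and N9. Each left-hand side also holds a nitrile sulfide, an open chain of C6, N5 and S2, with a triple bond between C6 and N5, a formal positive charge on N5 and a formal negative charge on S2. On the right-hand side of each member stands one neutral molecule, a five-membered ring that runs C1, S2, N5, C6, N9 and back to C1. Two bonds are new there: C6-N9 forms, and S2-C1 forms. Neither reaction breaks a bond outright. C6-N5 drops to a double bond, N9-C1 drops to a single bond, and the two formal charges are gone. The one group that is changed sits on C6. In the hydrogen member, C6 bears a hydrogen on each side of the reaction. In the cyanomethyl member, C6 bears a cyanomethyl group on each side, attached through its methylene carbon, with the cyano group one carbon further off. C6 is one of the atoms whose bonds change, and the changed group stands directly on it.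

Reaction energies are ranked with their signs, the more negative being the lower, and not ranked at 1.0 kcal/mol or less apart; either member's reaction energy is a difference between the separate, relaxed molecules of the two sides: right-hand side less left-hand side; only the level changes; the reaction energies stay electronic and in the gas phase; reactants and products keep the structures optimised at B3LYP-D3(BJ)/def2-SVP, at whichever level their energy is computed.

At B3LYP/def2-SVP the reaction energy of the hydrogen member is -36.4 kcal/mol and that of the cyanomethyl member -36.0 kcal/mol: too close to call, the difference being 0.4 kcal/mol.

For the reaction energy at B3LYP-D3(BJ)/def2-SVP the calculation returns -44.6 kcal/mol for the hydrogen member and -47.5 kcal/mol for the cyanomethyl member: a difference of 2.9 kcal/mol, and the cyanomethyl member lies lower.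

Subtracting the hydrogen member's reaction energy from the cyanomethyl member's gives the energy of a formal exchange: the cyanomethyl member's reaction forwards, the hydrogen member's backwards.

The hydrogen member's reaction energy shifts by -8.2 kcal/mol between B3LYP/def2-SVP and B3LYP-D3(BJ)/def2-SVP; the cyanomethyl member's shifts by -11.5 kcal/mol; the difference reads +0.4 kcal/mol at B3LYP/def2-SVP and -2.9 kcal/mol at B3LYP-D3(BJ)/def2-SVP and so changes by 3.3 kcal/mol.

In this class, where 67 pairs of 56 reactions are counted, a reaction energy shifts by 9.8 kcal/mol in the median, a difference by 1.6 kcal/mol (sizes only); eight in ten differences change by 2.1 kcal/mol at most; a lower member is named at B3LYP/def2-SVP in 47 pairs; at B3LYP-D3(BJ)/def2-SVP that member stays lower in 39, gives way in 1, and the call is too close in 7; the pairs counted for the class include this pair.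

On a further pair from this class, no correction is applied: the difference at B3LYP/def2-SVP is taken over at B3LYP-D3(BJ)/def2-SVP, and eight times out of ten that misses by 2.1 kcal/mol or less; the ranking is kept in 39 of 47 ranked pairs; single reaction energies are shifted at least twice as much, 9.8 kcal/mol against 1.6 kcal/mol in the median; the accuracy of either level is not what these counts test.

Held against that rule, this pair's difference changes by 3.3 kcal/mol, outside the rule's 2.1 kcal/mol; and a ranking is possible at B3LYP-D3(BJ)/def2-SVP (the cyanomethyl member lower) but not at B3LYP/def2-SVP.

How often such an estimate holds was counted on some computed cases of the class; for further cases it may hold less often.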